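`COC[C@@]1(C)C[C@H:7]2[CH:6]=[CH:5][C@@H:2]1[C:9](=O)[O:8]2`

Next to C2 of the bicyclic lactone stands a quaternary carbon bearing a methyl group and a methoxymethyl group, and next to C7 stands a methylene group: `COC[C@@]1(C)C[C@H:7]2[CH:6]=[CH:5][C@@H:2]1[C:9](=O)[O:8]2>>O=[C:9]=[O:8].COC[C@@]1(C)C[CH:7]=[CH:6][CH:5]=[CH:2]1`. The step drawn here, read from left to right, is a retro-Diels-Alder loss of carbon dioxide from the bicyclic adduct of a 2-pyrone and an alkene. The reactant, `COC[C@@]1(C)C[C@H:7]2[CH:6]=[CH:5][C@@H:2]1[C:9](=O)[O:8]2`, has C2 and C7 as its bridgeheads, and three bridges of two atoms each join them: C5 and C6 with a double bond between them, C9 and O8 as the lactone unit, and the quaternary carbon with the methylene group. Two bonds break, C2-C9 and C7-O8, and no new pair of atoms becomes bonded. The product side holds two molecules. One is carbon dioxide, `O=[C:9]=[O:8]`, made up of C9, O8 and the carbonyl oxygen of the lactone; O8-C9 rises to a double bond there. The other is `COC[C@]1(C)[CH:2]=[CH:5][CH:6]=[CH:7]C1`, a six-membered ring with two conjugated double bonds. In it C2-C5 rises to a double bond, C6-C7 rises to a double bond, and C5-C6 drops to a single bond. C2 and C7 are drawn as stereocentres in the reactant and as alkene carbons in the ring of the product. The level is B3LYP-D3(BJ)/def2-SVP in the gas phase, for geometries and harmonic frequencies too; the class is one in which one molecule becomes two; each reaction energy is the difference between the separate, relaxed molecules of the two sides: what the product side has, less what the reactant side has. For this step the calculation gives a reaction energy of -2.9 kcal/mol in electronic energy and of -6.6 kcal/mol with zero-point energy: its correction is -3.7 kcal/mol. Every vibration keeps some energy even at absolute zero, its zero-point energy; two molecules made from one have fewer vibrations together than the one had. Whatever the class, over 8,144 computed steps in which one molecule becomes two, the largest with 24 non-hydrogen atoms, the corrections have their median at -3.8 kcal/mol; -5.0 kcal/mol to -2.4 kcal/mol holds four in five; so a step of no known class is estimated by its electronic reaction energy less 3.8 kcal/mol, with 1.4 kcal/mol as the margin. Narrowed to this class (384 counted steps) the median correction is -3.6 kcal/mol and four in five fall between -3.8 kcal/mol and -3.1 kcal/mol; this step's own correction lies inside that range. To estimate the reaction energy with zero-point energy of a further step of this class, take 3.6 kcal/mol off its electronic reaction energy and allow 0.5 kcal/mol (how far that range reaches from its median); both margins are on the correction between the two kinds of energy, neither on the level's own error. This step by the coarser rule: -6.7 kcal/mol, against -6.6 kcal/mol from the calculation, a gap of 0.1 kcal/mol, inside that rule's margin of 1.4 kcal/mol. By the class's rule the estimate is -2.9 kcal/mol less 3.6 kcal/mol, or -6.5 kcal/mol: a gap of 0.1 kcal/mol to the computed -6.6 kcal/mol, inside that rule's margin of 0.5 kcal/mol; of the two rules neither lands nearer.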